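`Cn1cc(-c2nc3c(-c4ccc(C[NH:5][C:9](=O)[C@@H:4]5[CH2:2][CH2:1][C@@H:7]([C:8](C)(C)C)[CH2:6][CH2:3]5)c(F)c4)ccnc3[nH]2)cn1`

The part that moves is the cyclohexane ring C4-C3-C6-C7-C1-C2. C4 is bonded to C3 and C2, and C7, across the ring from it, is bonded to C6 and C1. An amide hangs from C4 and a tert-butyl group from C7. The amide nitrogen N5 leads through a methylene group to a fluorinated benzene ring, which carries an imidazopyridine bearing a methylpyrazole. Here is the whole molecule: `Cn1cc(-c2nc3c(-c4ccc(C[NH:5][C:9](=O)[C@@H:4]5[CH2:2][CH2:1][C@@H:7]([C:8](C)(C)C)[CH2:6][CH2:3]5)c(F)c4)ccnc3[nH]2)cn1`. The step is a cyclohexane ring leaving its chair. C9 on C4 is equatorial and C8 on C7 is equatorial in the starting chair. The calculation used OrbMol v2, a neural network potential.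

Before any calculation, the forecaster took this pair of groups to be the most relaxed arrangement, leaving the starting chair almost no strain to release along the way, and anchored both the barrier and the end energy on the bare cyclohexane ring. The groups lie across the ring from each other and do not touch, and the forecaster expected no true axial penalty, mistakenly assuming that a twist-boat can hold both in pseudo-equatorial positions; being trans, they must instead be both isoclinal, or one pseudo-equatorial and one pseudo-axial. The main worry was the tert-butyl group on C7, whose methyls would press against the ring hydrogens on C1 and C6 as the torsions around C7 flatten. The path should therefore flatten away from C7 if it can, near C4 or along the side bonds, where the smaller amide tolerates the change better. The amide can also rotate about C4-C9 to relieve contacts, and it may gain slightly from its carbonyl eclipsing a ring bond. The distant aryl, imidazopyridine and pyrazole portion should stand by as a spectator unless it folds. All told, the forecaster expected the substituents to add a little to both values, leaving each just above its bare-ring figure.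

Now to the calculation, point by point, with the drawing beside you. Every bond stays in place from start to end, and the whole event is a matter of shape. The ring starts as a chair and ends as a twist-boat. The ring's puckering amplitude moves from 0.58 Å through 0.60 Å at the transition state to 0.78 Å. A turn about C9-C4 comes with the motion. Barriers start at the first minimum and are given as gas-phase electronic energy, save where noted. The path climbs over a barrier of 10.6 kcal/mol in electronic energy, which comes to 11.6 kcal/mol as a free energy barrier after Grimme. Only one starting conformer was followed. The guess for the barrier, 11.0 kcal/mol, lay 0.4 kcal/mol too high. The step ends 4.8 kcal/mol above its start in electronic energy. Counted in free energy, end minus start is 5.6 kcal/mol. The ring then faces a return barrier of 5.8 kcal/mol in electronic energy. The step stops short of the other chair, which was not computed. The forecast of 6.2 kcal/mol for end minus start was 1.4 kcal/mol too high. The potential's model is ωB97M-V/def2-TZVPD.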